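Which groups sit on the reacting atoms? The drawing settles that much and nothing beyond it: `CC(C)(C)O[C@@H:8]1[C:9](C)=[CH:7][O:5]1>>CC(C)(C)O/[CH:8]=[C:9](\C)[CH:7]=[O:5]`. On the left stands a four-membered ring. Its atoms are O5, C7, C9 and C8. C8 carries a tert-butoxy group and a hydrogen, C9 carries a methyl group and is double-bonded to C7, and C7 carries a hydrogen and is tied to O5. On the right the ring is gone, with the tert-butoxy group still on C8 and the methyl group still on C9. As drawn, from left to right, this step is a four-electron ring opening of a 2H-oxete.

What must change? One bond breaks, O5-C8, and none forms. O5-C7 rises to a double bond, C9-C8 rises to a double bond, and C7-C9 drops to a single bond. That list says nothing about timing, height or the end of the step, and each of these has to be asked about in turn.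

How long has the breaking bond become at the saddle point? The calculation has O5-C8 measuring 1.50 Å at the reactant end of the path and O5-C8 measuring 1.98 Å at the transition state. A length covers one bond; three others change order, and for these a second measure is needed. By bond order is meant the Wiberg bond order in the IAO basis, by charge the IAO charge, at B3LYP-D3(BJ)/def2-SVP. The saddle point carries O5-C8 with a bond order of 0.44 at the transition state, and O5-C8 stands at 52% of its change in bond order. For the three remaining bonds, the same structure has O5-C7 with a bond order of 1.32, C9-C8 with a bond order of 1.11 and C7-C9 with a bond order of 1.54. Where does that place the structure between the two ends? The saddle point is central, and the path runs in one stage.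

Does charge move as the ring opens? The oxygen shows a charge of -0.42 e on O5 at the reactant end of the path and a charge of -0.49 e on O5 at the transition state. Its partner shows a charge of 0.29 e on C8 at the reactant end of the path and a charge of 0.26 e on C8 at the transition state.

Now the height, which needs a convention. Unless something else is named, an energy here is an electronic energy at ωB97M-V/def2-TZVP on geometries from B3LYP-D3(BJ)/def2-SVP in the gas phase, and a barrier is counted from the minimum at the reactant end of the path. How high is the climb, and does the answer hang on the functional? Keeping the structures of the saddle point and of the minima on both sides as B3LYP-D3(BJ)/def2-SVP gave them, the barrier in electronic energy above the minimum at the reactant end of the path in the gas phase is 11.3 kcal/mol at B3LYP-D3(BJ)/def2-SVP, 11.0 kcal/mol at B3LYP/6-31G(d), 17.8 kcal/mol at M06-2X/6-31G(d), 15.3 kcal/mol at ωB97X-D/def2-SVP and 14.2 kcal/mol at ωB97M-V/def2-TZVP. What does a continuum medium do to it? Going from the gas phase to a conductor-like polarizable continuum model of acetonitrile at B3LYP-D3(BJ)/def2-SVP, in electronic energy, lowers the barrier, counted from the reactant at its lowest located minimum, by 2.2 kcal/mol. Where does the step end? Its balance comes to a -25.3 kcal/mol reaction energy in electronic energy between the minima at the two ends of the path at ωB97M-V/def2-TZVP//B3LYP-D3(BJ)/def2-SVP in the gas phase.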